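The forecaster thought of a ring closure on seeing `COc1ccc(/[CH:7]=[N+:3](/C)[O-:4])cc1.FC[C:8]#[CH:9]>>COc1ccc([C@@H:7]2[N:3](C)[O:4][CH:9]=[C:8]2CF)cc1`. The step drawn here, read from left to right, is a 1,3-dipolar cycloaddition of a nitrone to an alkyne. Partner A is `COc1ccc(/[CH:7]=[N+:3](/C)[O-:4])cc1`, which bears N3, O4 and C7, and partner B is `[CH:9]#[C:8]CF`, which bears C8 and C9. In partner A the para-methoxyphenyl group stands on C7, while N3 carries a methyl group and the positive formal charge, and O4 carries the negative one. In partner B the fluoromethyl group stands on C8, and C9 is the terminal carbon with its hydrogen. The drawn product holds a five-membered ring in which C7 is joined to N3 and C8, and O4 is joined to N3 and C9. Two bonds form, C7-C8 and O4-C9, while C7-N3 drops to a single bond and C8-C9 drops to a double bond.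

The forecaster reasoned that the para-methoxyphenyl group would raise the frontier orbitals of partner A and make it the better donor. The forecaster argued that the fluoromethyl group would lower the orbitals of partner B by induction. That match should bring the barrier down relative to an unactivated alkyne. The forecaster reasoned too that an alkyne should be a stiffer partner than an alkene. Bending the groups on C8 and C9 out of line should cost energy, and partner A should lose some conjugation with its aryl ring. From that balance the forecaster inferred a figure for the barrier. The forecaster assumed that C9 would be the more electrophilic of the two alkyne carbons. It reasoned that O4-C9 should therefore be the more advanced bond and that C7-C8 should remain somewhat longer than O4-C9. The forecaster concluded that both forming bonds should stay well short of their final lengths and that the transition state would be early.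

The calculation locates a saddle point with a single imaginary frequency of 421i cm-1. The path runs in one stage. As to the motion of the atoms, C7-C8 makes up 55% of the stretching of the two forming bonds in the imaginary mode, and O4-C9 makes up 45% of the stretching of the two forming bonds in the imaginary mode. The new carbon-carbon bond settles with C7-C8 at 1.52 Å at the product end of the path; the optimised transition state has C7-C8 at 2.24 Å at the transition state. The forecast of 2.35 Å for C7-C8 was 0.11 Å too long, which counts as a hit. The new carbon-oxygen bond settles with O4-C9 at 1.35 Å at the product end of the path, and the same optimised structure has O4-C9 at 1.99 Å at the transition state. For this second contact, the forecast of 2.18 Å for O4-C9 was 0.19 Å too long.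

The next question is how far the bonding has moved at this point of the path. In what comes now, by bond order is meant the Wiberg bond order in the IAO basis, by charge the IAO charge, at B3LYP-D3(BJ)/def2-SVP. The structure carries a bond order of 0.30 for C7-C8 at the transition state and a bond order of 0.39 for O4-C9. The bonds already present in the two molecules carry a bond order of 1.35 for C7-N3, a bond order of 2.43 for C8-C9 and a bond order of 1.18 for N3-O4. Counted from end to end of the path, C7-C8 has made 31% of its change in bond order, and O4-C9 has made 35% of its change in bond order. Over the pair, the two forming bonds have made 33% of their change in bond order on average. The blind forecast that the transition state would be early holds: the saddle point is early.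

The energies come next. For these, here the level is ωB97M-V/def2-TZVP//B3LYP-D3(BJ)/def2-SVP in the gas phase, energies are told in electronic energy and a barrier is measured from the separated molecules, save where something else is named. The whole step comes out with a -48.9 kcal/mol reaction energy in electronic energy between the separate, relaxed molecules of the two sides at ωB97M-V/def2-TZVP//B3LYP-D3(BJ)/def2-SVP in the gas phase. Reaching the saddle point means bending both molecules, and the electronic distortion energy of partner B at B3LYP-D3(BJ)/def2-SVP in the gas phase, 11.4 kcal/mol, is smaller than that of partner A, 15.7 kcal/mol. The two bent partners then meet with an electronic interaction energy of -20.2 kcal/mol between the two distorted partners at the transition state at B3LYP-D3(BJ)/def2-SVP in the gas phase. Across the two separate molecules, the gap from the HOMO of partner B to the LUMO of partner A at B3LYP-D3(BJ)/def2-SVP, 6.6 eV, is larger than the gap from the HOMO of partner A to the LUMO of partner B at B3LYP-D3(BJ)/def2-SVP, 5.4 eV. The height of the climb remains, and it depends on the method applied to the same structures. In the calculation, the barrier in electronic energy above the separated molecules in the gas phase, always with the saddle point and the minima on both sides as optimised at B3LYP-D3(BJ)/def2-SVP, comes to 7.0 kcal/mol at B3LYP-D3(BJ)/def2-SVP, 14.9 kcal/mol at B3LYP/6-31G(d), 13.7 kcal/mol at M06-2X/def2-TZVP, 13.4 kcal/mol at ωB97X-D/6-311+G(d,p) and 12.0 kcal/mol at ωB97M-V/def2-TZVP. The blind forecast of 15.5 kcal/mol for the barrier in electronic energy above the separated molecules at ωB97M-V/def2-TZVP//B3LYP-D3(BJ)/def2-SVP in the gas phase was 3.5 kcal/mol too high.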